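`CCC[C:1](=[C:5]=[O:9])[C:6](C)=[O:7].[CH:8]#[CH:4]>>CCC[c:1]1[c:5](=[O:9])[cH:4][cH:8][o:7][c:6]1C`

`C[C:6](=[O:7])[C:1](c1ccccn1)=[C:5]=[O:9].[CH:8]#[CH:4]>>C[c:6]1[o:7][cH:8][cH:4][c:5](=[O:9])[c:1]1-c1ccccn1`

Read from left to right, both reactions drawn here are of one class: each is a [4+2] cycloaddition of an alpha-oxoketene with an alkyne to a 4H-pyran-4-one.

One change separates the two structures: the group on C1 is a propyl group in the propyl member and a 2-pyridyl group in the 2-pyridyl member. Everything else is shared. In each member the first molecule is an alpha-oxoketene: C1 carries the ketene unit, with C5 double-bonded to both C1 and O9, and an acetyl group, made up of C6 with its methyl and O7. The second molecule is the same alkyne in both members, with C8 triple-bonded to C4 and a hydrogen on each. Two bonds form, O7-C8 and C5-C4. None breaks. O7-C6 drops to a single bond, C6-C1 rises to a double bond, C1-C5 drops to a single bond, and C8-C4 drops to a double bond. The varied group stands on C1, an atom that gains no new bond partner and loses none, directly next to C5 and C6; C5 takes the new bond to C4. In the 2-pyridyl member the group is attached through the ring carbon next to the ring nitrogen. Each product has a six-membered ring of O7, C8, C4, C5, C1 and C6, with O9 as the carbonyl oxygen on C5, the methyl on C6 and the varied group on C1.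

The two barriers have the same kind of zero: the separated molecules; the barriers are given in electronic energy, all of them at B3LYP-D3(BJ)/def2-SVP; both media use one set of geometries, optimised in the gas phase; which barrier is the lower is said only for gaps over 1.0 kcal/mol.

In the gas phase one finds a barrier of 18.2 kcal/mol for the propyl member and of 20.2 kcal/mol for the 2-pyridyl member, a gap of 2.0 kcal/mol with the propyl member as the lower.

The propyl member comes to a barrier of 20.9 kcal/mol in a conductor-like polarizable continuum model of acetonitrile, the 2-pyridyl member to one of 22.3 kcal/mol: the two lie 1.4 kcal/mol apart, and the propyl member has the lower barrier.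

Between the gas phase and the conductor-like model of acetonitrile the two barriers move by +2.7 kcal/mol (the propyl member) and +2.1 kcal/mol (the 2-pyridyl member); taken as the 2-pyridyl member's barrier less the propyl member's, the gap is +2.0 kcal/mol in the gas phase and +1.4 kcal/mol in the conductor-like model of acetonitrile, a move of 0.6 kcal/mol.

Over 299 counted pairs, made of 216 reactions of this class, a single barrier moves by a median of 2.6 kcal/mol, the gap of a pair by a median of 0.4 kcal/mol, signs left aside; eight of ten gaps stay within 0.7 kcal/mol; of the 196 pairs whose gap is called in the gas phase, the order in the conductor-like model of acetonitrile is the same in 170, the reverse in 2 and too close to call in 24; this pair is one of those counted.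

As for a further pair of this class, take the gap in the gas phase as the estimate of the gap in the conductor-like model of acetonitrile, usually to within 0.7 kcal/mol; against a gap's 0.4 kcal/mol, a barrier's own median move is 2.6 kcal/mol: twice as much or more; what is counted is what the change of medium does to a pair's gap, not the error of the continuum model.

Worked on this pair: a move of 0.6 kcal/mol, within the allowance of 0.7 kcal/mol; the order of the two holds, with the propyl member the lower in the gas phase as in the conductor-like model of acetonitrile.

How often such an estimate holds was counted on some computed cases of the class; for further cases it may hold less often.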